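Start with what the forecaster could see, and what it could not. It had the drawn structures, the bonds that change, the level, the medium and the question. It had no number of the calculation. You sit in the same seat today, with the same drawing in front of you: `[CH2:7]=[N+:3]=[N-:9].Fc1ccc([C:5]#[CH:6])cc1>>Fc1ccc([C:5]2=[CH:6][CH2:7][N:3]=[N:9]2)cc1`.

As drawn, from left to right, this step is a 1,3-dipolar cycloaddition of a diazo compound to an alkyne.

Partner A is `[CH2:7]=[N+:3]=[N-:9]`, which bears N3, C7 and N9, and partner B is `[CH:6]#[C:5]c1ccc(F)cc1`, which bears C5 and C6.

What can you read off directly? C7, N3 and N9 form a chain in partner A, with C7 at one end and N9 at the other. In partner B, C5 and C6 are the two carbons of the triple bond. C5 carries the fluorophenyl ring and C6 carries a hydrogen. Two new bonds form, C7-C6 and N9-C5, and they close a ring of five atoms: C5, C6, C7, N3 and N9. C7-N3 drops to a single bond. The new ring keeps a double bond between C5 and C6 and another between N3 and N9.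

What would somebody make of that drawing with no computer at hand? The forecaster reasoned that C7 should reach for C6, the alkyne carbon carrying only hydrogen. The forecaster argued that N9 would then bond at C5, where the ring could spread negative charge. The forecaster judged that bending the linear dipole and the alkyne would cost enough energy to offset part of the orbital gain. It reasoned that the ring would help a little by conjugating with the developing bond at C5. The forecaster inferred a figure for the barrier from that balance.

And the lengths? The forecaster expected C7-C6 to be the shorter contact at the saddle point, driven by the carbon-carbon interaction. N9-C5 should form later because the ring would have to rotate as the nitrogen end approached C5. The forecaster guessed a distance for each of the two.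

And the look of the saddle point? The forecaster concluded that it should be early because both bonds should still be long and the reaction strongly exothermic.

Now open the calculation. How much energy does the step release? Unless something else is named, an energy here is an electronic energy at ωB97M-V/def2-TZVP on geometries from B3LYP-D3(BJ)/def2-SVP in the gas phase and a barrier is counted from the separated molecules. For the whole step you get a reaction energy of -57.8 kcal/mol at ωB97M-V/def2-TZVP//B3LYP-D3(BJ)/def2-SVP in the gas phase, in electronic energy, between the separate, relaxed molecules of the two sides.

Which frontier orbitals meet? The gap from the HOMO of partner A to the LUMO of partner B at B3LYP-D3(BJ)/def2-SVP, 5.0 eV, and the gap from the HOMO of partner B to the LUMO of partner A at B3LYP-D3(BJ)/def2-SVP, 5.2 eV, are about the same.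

What does it cost to bend the two partners into the geometry of the saddle point, and what comes back when they interact? The 14.7 kcal/mol of electronic energy to distort partner A, the 8.1 kcal/mol of electronic energy to distort partner B and the electronic interaction energy of -9.7 kcal/mol between them add up to the barrier of 13.1 kcal/mol in electronic energy above the separated molecules at B3LYP-D3(BJ)/def2-SVP in the gas phase. The second figure for the climb is a barrier of 17.1 kcal/mol at ωB97M-V/def2-TZVP//B3LYP-D3(BJ)/def2-SVP in the gas phase, in electronic energy, above the separated molecules. The blind forecast of 15.0 kcal/mol for the barrier in electronic energy above the separated molecules at ωB97M-V/def2-TZVP//B3LYP-D3(BJ)/def2-SVP in the gas phase lies 2.1 kcal/mol under the calculated value.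

How far apart are the reacting atoms at the saddle point? On the carbon side the optimised structure has a C7-C6 distance of 2.17 Å at the transition state, against a C7-C6 distance of 1.49 Å at the product end of the path. The blind forecast of 2.22 Å for C7-C6 at the transition state is 0.05 Å longer than the calculated value and counts as a hit. On the nitrogen side you find an N9-C5 distance of 2.52 Å, against an N9-C5 distance of 1.44 Å at the product end of the path. The blind forecast of 2.50 Å for N9-C5 at the transition state is 0.02 Å shorter than the calculated value and counts as a hit.

Now turn to the electrons. By bond order is meant the Wiberg bond order in the IAO basis, by charge the IAO charge, at B3LYP-D3(BJ)/def2-SVP. Charge passes between the molecules: partner A has given up 0.13 e of charge at the transition state, and partner B has taken up 0.13 e of charge at the transition state. For the new bonds the structure has a C7-C6 bond order of 0.34 at the transition state and an N9-C5 bond order of 0.19. In the old framework you read a C7-N3 bond order of 1.31, a C6-C5 bond order of 2.52 and an N3-N9 bond order of 2.33.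

How far along the way to the product is that? C7-C6 has covered 33% of the way to its product bond order, and N9-C5 has covered 17% of the way to its product bond order. The path runs in one stage, and the two forming bonds have made 25% of their change in bond order on average at the transition state. The blind forecast that the transition state would be early holds: the saddle point is early.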